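`O[C:3](O)=[O:1].O[C:9]1([OH:2])C[CH2:5]1`

Six atoms form the ring in which the bonds change at the saddle point: C3, O1, H2, O2, C9 and C5. Which structures does this ring join? The reaction as drawn is `O[C:3](O)=[O:1].O[C:9]1([OH:2])C[CH2:5]1>>O[C:3](O)([OH:1])[CH2:5]C[C:9](O)=[O:2]`.

The class of this step gathers steps that start from two molecules, drawn from a public data set and recomputed at one level, in each of which, as here, a carbon-carbon bond forms, a hydrogen-oxygen bond forms, a carbon-carbon bond breaks, a hydrogen-oxygen bond breaks, a carbon-oxygen single bond becomes a double bond and a carbon-oxygen double bond becomes a single bond. Membership goes by the changing bonds and by which of them share an atom, not by what else the molecules bear; the largest member has 10 non-hydrogen atoms.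

What are the two molecules? One is carbonic acid, in which C3 carries the double-bonded O1 and two hydroxyl groups. The other is a cyclopropanediol with both hydroxyl groups on C9. Its three-membered carbon ring holds C9, the methylene carbon C5 and one further, unlabelled methylene carbon. O2, with H2 on it, belongs to one of the two hydroxyl groups on C9.

Which bonds change? C3-C5 forms, joining the carbon of the acid to a methylene carbon of the ring. C5-C9 breaks, and the three-membered ring opens. O2-H2 breaks and O1-H2 forms, with H2 passing from one oxygen to the other. C9-O2 rises to a double bond, and C3-O1 drops to a single bond.

What is new in the product? An open chain of four carbons runs from C3 through C5 and the unlabelled methylene to C9. C3 bears three hydroxyl groups at one end of it, and C9 is the carbon of a carboxylic acid group at the other, with O2 as its double-bonded oxygen.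

One level throughout, B3LYP-D3(BJ)/def2-SVP, geometries and harmonic frequencies included; 298.15 K, ideal gases at 1 atm each; in this class two molecules meet at the saddle point; each barrier is taken from the separated molecules. Zero-point energy, thermal enthalpy and entropy all change on the way up; the first two changes, and minus the temperature times the third, make the electronic barrier a free energy of activation. This step's barrier is 28.4 kcal/mol in electronic energy and 38.4 kcal/mol in free energy: a correction of +10.0 kcal/mol. Taken alone the entropy term amounts to +12.6 kcal/mol; joining two freely moving molecules into one unit at the saddle point trades translation and rotation for vibration. In the 109 steps counted for this class the median correction is +10.8 kcal/mol, four in five from +9.4 kcal/mol to +12.7 kcal/mol; this step's correction lies inside that range. With 10.8 kcal/mol added, the electronic barrier met the barrier in free energy within 1.9 kcal/mol in at least four of five counted steps; the same serves for a further step of the class. Tried on this step: 28.4 kcal/mol and 10.8 kcal/mol add up to 39.2 kcal/mol; the calculation gives 38.4 kcal/mol: 0.8 kcal/mol off, inside the margin.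

How often such an estimate holds was counted on some computed cases of the class; for further cases it may hold less often.

This step's electronic barrier is better taken from ωB97M-V/def2-TZVP, which on the same geometries gives 38.5 kcal/mol.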